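`C/[N+:8]([CH2-:2])=[CH:1]/C.CS[C:4]#[CH:7]`

Five atoms make up the ring in which the bonds change: C1, N8 and C2 of one molecule, C4 and C7 of the other, as drawn in `C/[N+:8]([CH2-:2])=[CH:1]/C.CS[C:4]#[CH:7]>>CS[C:4]1=[CH:7][CH2:2][N:8](C)[C@H:1]1C`. One of these molecules is neutral overall but carries two formal charges. N8 holds the positive charge and a methyl group and is double-bonded to C1, which bears a methyl group and one hydrogen. The third neighbour of N8 is C2, a methylene carbon with the negative charge. The other molecule is an alkyne with its triple bond between C4 and C7; C4 bears a methylthio group and C7 a hydrogen. In the reaction the new bonds C1-C4 and C2-C7 form, C1-N8 drops to a single bond, and C4-C7 drops to a double bond. The product carries no formal charges: its ring holds a neutral tertiary amine nitrogen at N8, a stereocentre at C1, and a methylene group at C2.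

Of this reaction's class 33 reactions are computed by us and summarised on a card (the numbers of one class's reactions, counted together); each is, as drawn, a 1,3-dipolar cycloaddition of an azomethine ylide to an alkyne; without exception they pair an azomethine ylide with a terminal alkyne; of each the card counts the path that bonds the substituted carbon of the alkyne to the substituted carbon end of the dipole and takes the dipole in the form with the group on its substituted carbon end trans to its N-methyl group; each holds 8 to 11 non-hydrogen atoms in all. All energies here are electronic, at ωB97M-V/def2-TZVP//B3LYP-D3(BJ)/def2-SVP in the gas phase, and a barrier is measured from the separated molecules. With 1.0 kcal/mol as their median, eight of ten of the card's barriers fall between -1.0 kcal/mol and 3.8 kcal/mol. Estimating each member by the median of all the others gives a mean absolute error of 1.9 kcal/mol, and 58% of the members come out within two kcal/mol. Made without this reaction, the estimate is 1.1 kcal/mol. For this reaction the calculation gives a barrier of -2.8 kcal/mol. The minus sign means that the saddle point lies below the separated molecules, which first bind to a complex. This barrier lies under the lower end of the span in which eight of ten of the card's barriers lie. Estimate and calculation lie 3.9 kcal/mol apart, the estimate too high; on the mean the card errs by 1.9 kcal/mol, so this miss is the larger. The card tells the two forming bonds by their length: in each of its reactions the shorter one and the longer one; at the saddle point, for the shorter forming bond (C2-C7 here) eight of ten of the card's reactions have 2.29 Å to 2.53 Å, the card estimates 2.44 Å, and the calculation gives 2.45 Å; for the longer forming bond (C1-C4 here) eight of ten of the card's reactions have 2.52 Å to 2.72 Å, the card estimates 2.60 Å, and the calculation gives 2.61 Å.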